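`CC(C)[C@]1(C)C[C@@H:5]2[CH:4]=[N:6][C@H:2]1[N:7]=[N:9]2`

C5-N9 and N7-C2 are the two bonds that have to break in `CC(C)[C@]1(C)C[C@@H:5]2[CH:4]=[N:6][C@H:2]1[N:7]=[N:9]2>>CC(C)[C@]1(C)C[CH:5]=[CH:4][N:6]=[CH:2]1.[N:9]#[N:7]`. No new bond between separate atoms forms. C5-C4 rises to a double bond, C2-N6 rises to a double bond, N6-C4 drops to a single bond, and N9-N7 becomes the triple bond of dinitrogen. The ring that remains has six atoms.

As drawn, from left to right, this step is a retro-Diels-Alder loss of dinitrogen from the bicyclic adduct of an azine and an alkene.

How high is the barrier of this step? And what becomes of that figure when the kind of energy or the method changes?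

Unless something else is named, an energy here is an electronic energy at ωB97M-V/def2-TZVP on geometries from B3LYP-D3(BJ)/def2-SVP in the gas phase, and a barrier is counted from the reactant at its lowest located minimum. For the saddle point of this step, the calculation finds a barrier in electronic energy above the reactant at its lowest located minimum at ωB97M-V/def2-TZVP//B3LYP-D3(BJ)/def2-SVP in the gas phase that comes to 11.3 kcal/mol.

What happens once the vibrations enter? Zero-point energy is the vibrational energy that a molecule retains even in its lowest vibrational state. Once it is included, the step has a barrier in electronic energy with zero-point energy above the reactant at its lowest located minimum at ωB97M-V/def2-TZVP//B3LYP-D3(BJ)/def2-SVP in the gas phase that comes to 9.3 kcal/mol.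

The next question concerns the thermal terms. Here the step has a barrier in enthalpy above the reactant at its lowest located minimum at ωB97M-V/def2-TZVP//B3LYP-D3(BJ)/def2-SVP in the gas phase that comes to 9.5 kcal/mol.

What does the free energy add, and do its two open choices, the treatment of low modes and the standard state, alter the figure? The loss of dinitrogen comes out with a barrier in free energy (harmonic, 1 atm) above the reactant at its lowest located minimum at ωB97M-V/def2-TZVP//B3LYP-D3(BJ)/def2-SVP in the gas phase that comes to 9.1 kcal/mol. With the other treatment of low modes, the step shows a barrier in free energy (low modes after Grimme, 1 atm) above the reactant at its lowest located minimum at ωB97M-V/def2-TZVP//B3LYP-D3(BJ)/def2-SVP in the gas phase that comes to 9.1 kcal/mol. With the other standard state, it shows a barrier in free energy (harmonic, 1 M) above the reactant at its lowest located minimum at ωB97M-V/def2-TZVP//B3LYP-D3(BJ)/def2-SVP in the gas phase that comes to 9.1 kcal/mol. With both choices changed, it shows a barrier in free energy (low modes after Grimme, 1 M) above the reactant at its lowest located minimum at ωB97M-V/def2-TZVP//B3LYP-D3(BJ)/def2-SVP in the gas phase that comes to 9.1 kcal/mol.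

What do other methods give on the same structures? With the saddle point and the minima on both sides kept as optimised at B3LYP-D3(BJ)/def2-SVP, the barrier in electronic energy above the reactant at its lowest located minimum in the gas phase comes to 8.0 kcal/mol at B3LYP-D3(BJ)/def2-SVP, 10.6 kcal/mol at PBE0-D3(BJ)/def2-TZVP, 12.9 kcal/mol at ωB97X-D/def2-SVP, 11.6 kcal/mol at ωB97X-D/def2-TZVP and 11.3 kcal/mol at ωB97M-V/def2-TZVP.

How far does each stand from the method that produced the geometries? In the calculation, going from B3LYP-D3(BJ)/def2-SVP to PBE0-D3(BJ)/def2-TZVP//B3LYP-D3(BJ)/def2-SVP, in electronic energy in the gas phase, raises the barrier, counted from the reactant at its lowest located minimum, by 2.7 kcal/mol. Next, going from B3LYP-D3(BJ)/def2-SVP to ωB97X-D/def2-SVP//B3LYP-D3(BJ)/def2-SVP, in electronic energy in the gas phase, raises the barrier, counted from the reactant at its lowest located minimum, by 5.0 kcal/mol. Finally, going from B3LYP-D3(BJ)/def2-SVP to ωB97X-D/def2-TZVP//B3LYP-D3(BJ)/def2-SVP, in electronic energy in the gas phase, raises the barrier, counted from the reactant at its lowest located minimum, by 3.6 kcal/mol.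

Where does the step lead? The path ends at `CC(C)[C@@]1(C)C=NC=CC1` and `N#N`, with a -32.3 kcal/mol reaction energy in electronic energy between the minima at the two ends of the path at B3LYP-D3(BJ)/def2-SVP in the gas phase. The same two ends carry a -34.5 kcal/mol reaction energy in electronic energy between the minima at the two ends of the path at ωB97M-V/def2-TZVP//B3LYP-D3(BJ)/def2-SVP in the gas phase.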